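If the same optimised structures are taken to other levels of theory, how far does the barrier of this step differ?

Look first at what sits on the reacting atoms: `C[C:1]#[N+:8][CH2-:7].CC(C)[C:6]#[CH:5]>>CC(C)[C:6]1=[CH:5][C:1](C)=[N:8][CH2:7]1`. On the left, C1 bears a methyl group, C7 is a methylene end with the negative charge, and N8 stands between them with the positive charge. In the alkyne, C5 bears one hydrogen and C6 bears an isopropyl group. Two bonds form, C1-C5 and C7-C6, and a five-membered ring closes through N8. C5-C6 and C1-N8 are each a triple bond on the left and a double bond on the right.

The step drawn here, read from left to right, is a 1,3-dipolar cycloaddition of a nitrile ylide to an alkyne.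

The saddle point and the minima on both sides were optimised at B3LYP-D3(BJ)/def2-SVP, and every other level is a single point on those geometries. Two questions stay open. What does each other level do to the barrier? And what does the reaction energy come to at each level?

To fix the convention: here the level is B3LYP-D3(BJ)/def2-SVP in the gas phase, energies are told in electronic energy and a barrier is measured from the separated molecules, save where something else is named.

Take the shifts one at a time, beginning with the dispersion term on its own: at B3LYP-D3(BJ)/def2-SVP, in electronic energy, the D3(BJ) dispersion term lowers the barrier, counted from the separated molecules, by 5.7 kcal/mol. Keeping the basis set and changing the functional, from B3LYP-D3(BJ)/def2-SVP to PBE0-D3(BJ)/def2-SVP//B3LYP-D3(BJ)/def2-SVP the barrier, counted from the separated molecules, moves by 0.9 kcal/mol: the two values count as about the same; both barriers are in electronic energy in the gas phase. Three levels remain, one functional with three basis sets. With the first of them, from B3LYP-D3(BJ)/def2-SVP to M06-2X/6-31G(d)//B3LYP-D3(BJ)/def2-SVP the barrier, counted from the separated molecules, moves by 0.7 kcal/mol: the two values count as about the same; both barriers are in electronic energy in the gas phase. With the second, from B3LYP-D3(BJ)/def2-SVP to M06-2X/6-311+G(d,p)//B3LYP-D3(BJ)/def2-SVP the barrier, counted from the separated molecules, rises by 2.2 kcal/mol; both barriers are in electronic energy in the gas phase. With the third, from B3LYP-D3(BJ)/def2-SVP to M06-2X/def2-TZVP//B3LYP-D3(BJ)/def2-SVP the barrier, counted from the separated molecules, rises by 3.0 kcal/mol; both barriers are in electronic energy in the gas phase.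

Now the barriers themselves, in the same order of levels. The level of the geometry gives the step a barrier that comes to 6.9 kcal/mol in electronic energy above the separated molecules at B3LYP-D3(BJ)/def2-SVP in the gas phase. Strip the dispersion term and the step shows a barrier that comes to 12.6 kcal/mol in electronic energy above the separated molecules at B3LYP/def2-SVP//B3LYP-D3(BJ)/def2-SVP in the gas phase. The next functional on that basis set gives a barrier that comes to 6.0 kcal/mol in electronic energy above the separated molecules at PBE0-D3(BJ)/def2-SVP//B3LYP-D3(BJ)/def2-SVP in the gas phase. The remaining three levels begin with a barrier that comes to 7.6 kcal/mol in electronic energy above the separated molecules at M06-2X/6-31G(d)//B3LYP-D3(BJ)/def2-SVP in the gas phase. Then comes a barrier that comes to 9.1 kcal/mol in electronic energy above the separated molecules at M06-2X/6-311+G(d,p)//B3LYP-D3(BJ)/def2-SVP in the gas phase. The series closes with a barrier that comes to 9.9 kcal/mol in electronic energy above the separated molecules at M06-2X/def2-TZVP//B3LYP-D3(BJ)/def2-SVP in the gas phase.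

That leaves the second question, taken in the same order. The step carries a -93.2 kcal/mol reaction energy in electronic energy between the separate, relaxed molecules of the two sides at B3LYP-D3(BJ)/def2-SVP in the gas phase, and beside it stands a -86.6 kcal/mol reaction energy in electronic energy between the separate, relaxed molecules of the two sides at B3LYP/def2-SVP//B3LYP-D3(BJ)/def2-SVP in the gas phase. Next come a -104.1 kcal/mol reaction energy in electronic energy between the separate, relaxed molecules of the two sides at PBE0-D3(BJ)/def2-SVP//B3LYP-D3(BJ)/def2-SVP in the gas phase and a -100.1 kcal/mol reaction energy in electronic energy between the separate, relaxed molecules of the two sides at M06-2X/6-31G(d)//B3LYP-D3(BJ)/def2-SVP in the gas phase. The last two entries are a -93.5 kcal/mol reaction energy in electronic energy between the separate, relaxed molecules of the two sides at M06-2X/6-311+G(d,p)//B3LYP-D3(BJ)/def2-SVP in the gas phase and a -91.8 kcal/mol reaction energy in electronic energy between the separate, relaxed molecules of the two sides at M06-2X/def2-TZVP//B3LYP-D3(BJ)/def2-SVP in the gas phase.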